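The exam question: for the step `[F:7][C:4][F:2].Fc1cccc([C:1]#[C:6]C(F)(F)F)c1>>Fc1cccc([C:1]2=[C:6](C(F)(F)F)[C@@:4]2([F:7])[F:2])c1`, how high is the barrier, how long are the forming bonds at the transition state, and what does that transition state look like?

The forecaster saw only the structures, the bonds that change, the level, the medium and what was asked; it saw no number of the calculation. As drawn, from left to right, this step is an addition of a singlet carbene to an alkyne (a cyclopropene forms). Partner A is `[F:7][C:4][F:2]`, which bears F2, C4 and F7, and partner B is `Fc1cccc([C:1]#[C:6]C(F)(F)F)c1`, which bears C1 and C6. In partner A the carbon C4 bears F2 and F7 and nothing else. In partner B the atoms C1 and C6 are joined by a triple bond; C1 carries the fluorinated aryl ring and C6 carries the trifluoromethyl group. Two bonds must form, C4-C1 and C4-C6, and the drawn product keeps C1 and C6 joined by a double bond. The product ring has three atoms.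

The forecaster reasoned that the two fluorine atoms would feed lone-pair density into the empty orbital of the carbene and make it less reactive. The forecaster judged the alkyne to be electron-poor. An electrophilic carbene should seek an electron-rich pi bond, so this pairing should be sluggish. The forecaster pictured one concerted but asynchronous event. The aryl group should stabilise developing cationic character at C1. The forecaster expected C4 to engage C6 first in spite of the electron withdrawal by the trifluoromethyl group there. C4-C1 should lag, and C4-C6 should be noticeably shorter than C4-C1 at the transition state. Both partial bonds should still be long, and the alkyne should be little bent. The forecaster reasoned that a strongly exothermic step would have a reactant-like transition state. The forecaster concluded that the transition state would be early.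

For the energies of the step, energies are given in electronic energy with zero-point energy at ωB97M-V/def2-TZVP//B3LYP-D3(BJ)/def2-SVP in the gas phase, unless something else is named, and a barrier is counted from the separated molecules. Over the whole step the calculation gives a -48.2 kcal/mol reaction energy in electronic energy with zero-point energy between the separate, relaxed molecules of the two sides at ωB97M-V/def2-TZVP//B3LYP-D3(BJ)/def2-SVP in the gas phase. Among the frontier orbitals of the separated partners, the gap from the HOMO of partner B to the LUMO of partner A at B3LYP-D3(BJ)/def2-SVP, 4.9 eV, is smaller than the gap from the HOMO of partner A to the LUMO of partner B at B3LYP-D3(BJ)/def2-SVP, 6.3 eV. Reaching the transition state means deforming both partners and letting them interact. How does the climb divide between the two? The 0.2 kcal/mol of electronic energy to distort partner A, the 8.8 kcal/mol of electronic energy to distort partner B and the electronic interaction energy of -3.3 kcal/mol between them add up to the barrier of 5.7 kcal/mol in electronic energy above the separated molecules at B3LYP-D3(BJ)/def2-SVP in the gas phase. The figure that answers the exam question is a barrier in electronic energy with zero-point energy above the separated molecules at ωB97M-V/def2-TZVP//B3LYP-D3(BJ)/def2-SVP in the gas phase that comes to 13.8 kcal/mol. The blind forecast of 15.0 kcal/mol for the barrier in electronic energy with zero-point energy above the separated molecules at ωB97M-V/def2-TZVP//B3LYP-D3(BJ)/def2-SVP in the gas phase came out 1.2 kcal/mol too high, which counts as a hit.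

The geometry of the transition state comes next. Of the two forming bonds, the optimised structure has C4-C1 measuring 2.01 Å at the transition state. The forecast of 2.45 Å for C4-C1 came out 0.44 Å too long. The other new bond shows C4-C6 measuring 2.55 Å. The forecast of 2.15 Å for C4-C6 came out 0.40 Å too short. For scale, the finished ring has C4-C1 measuring 1.46 Å at the product end of the path and C4-C6 measuring 1.45 Å.

The last part of the question concerns how far the bonds have come, and here charges are IAO charges and bond orders are Wiberg bond orders in the IAO basis, at B3LYP-D3(BJ)/def2-SVP. The new bonds stand at C4-C1 with a bond order of 0.37 at the transition state and C4-C6 with a bond order of 0.29. The bonds already present in the partners show C1-C6 with a bond order of 2.36, F7-C4 with a bond order of 1.09 and C4-F2 with a bond order of 1.10. The two forming bonds have made 33% of their change in bond order on average. The blind forecast that the transition state would be early holds: this is an early transition state.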